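The groups around the reacting atoms can all be read from the drawing: `C[S@@:3]([CH2:9][C:6](C(=O)C(F)(F)F)=[CH2:2])=[O:4]>>C[S:3][O:4][CH2:2][C:6](C(=O)C(F)(F)F)=[CH2:9]`. The step drawn here, read from left to right, is a [2,3]-sigmatropic rearrangement of an allylic sulfoxide or selenoxide (the Mislow-Evans type). In the reactant, S3 carries a methyl group, the oxygen O4 and the methylene carbon C9. C9 is joined to C6, the inner carbon of a terminal alkene whose outer end is the methylene carbon C2. C6 also bears a trifluoroacetyl group, a ketone carbonyl with a trifluoromethyl group on it. The reactant is a sulfoxide, drawn with one defined configuration at S3. The product is a sulfenate ester, in which S3 has two single bonds, to the methyl group and to O4, and O4 is joined to C2. The new bond C2-O4 forms and C9-S3 breaks. C6-C9 rises to a double bond, C2-C6 drops to a single bond, and S3-O4 drops to a single bond. At the saddle point the reacting atoms S3, O4, C2, C6 and C9 form a ring of five atoms. The zero of every barrier is the reactant at its lowest located minimum; all barriers rest on electronic energies from B3LYP-D3(BJ)/def2-SVP; no structure was relaxed in a solvent model: each such model acts on the gas-phase geometries as they are. From the gas phase to a conductor-like polarizable continuum model of toluene this step's barrier goes from 11.2 kcal/mol to 11.4 kcal/mol; that makes a shift of +0.2 kcal/mol. With 157 steps of this class counted, this change of medium moves the barrier by +1.5 kcal/mol in the median; +1.0 kcal/mol to +1.8 kcal/mol covers eight of ten steps; this step is one of the counted; it lies below that span. For a further step that belongs to this class, the class's rule gives that step's barrier in the conductor-like model of toluene as the one in the gas phase plus 1.5 kcal/mol, in most cases within 0.5 kcal/mol, the farthest that the span runs from its median; the margin is on the shift alone, not on how true the continuum model is. Carried out on this step, the rule gives 11.2 kcal/mol plus 1.5 kcal/mol, that is 12.7 kcal/mol; the calculation in the conductor-like model of toluene gives 11.4 kcal/mol; the gap, 1.3 kcal/mol, lies outside the margin; without the 1.5 kcal/mol of the rule the gap is 0.2 kcal/mol, the smaller of the two: here the 1.5 kcal/mol takes the estimate further off.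

How often such an estimate holds was counted on some computed cases of the class; for further cases it may hold less often.

On the same geometries the more reliable ωB97M-V/def2-TZVP gives this step a gas-phase barrier of 19.8 kcal/mol.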